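How high are the barriers of the four paths by which the dipole `O=C1CC[N+:1](=[CH2:4])[N-:3]1` can add to the alkene `C/[CH:5]=[CH:9]/CO`, and what differs between their transition states?

The dipole's ring holds five atoms. C4 is a methylene carbon outside that ring, double-bonded to N1, and N1 bears the formal positive charge. N3 bears the formal negative charge, is bonded to N1 and sits directly beside the ring carbonyl group. N1 is thus the middle atom, with C4 and N3 as the two reacting ends. In the alkene the trans double bond C5-C9 carries a methyl group on C5 and a hydroxymethyl group on C9.

The fork lies in which alkene carbon goes to which end. In one pair of paths C4-C5 and N3-C9 form, and the methyl-bearing carbon ends up bonded to carbon in `C[C@@H:5]1[CH2:4][N:1]2CCC(=O)[N:3]2[C@H:9]1CO`. These are the endo methyl-bearing carbon at carbon path and the exo methyl-bearing carbon at carbon path. In the other pair C4-C9 and N3-C5 form, and the methyl-bearing carbon ends up bonded to nitrogen. The exo methyl-bearing carbon at nitrogen path leads to `C[C@@H:5]1[C@@H:9](CO)[CH2:4][N:1]2CCC(=O)[N:3]12`, and the endo methyl-bearing carbon at nitrogen path leads to `C[C@H:5]1[C@H:9](CO)[CH2:4][N:1]2CCC(=O)[N:3]12`. These two drawings are mirror images, and each path gives both enantiomers. On all four paths C4-N1 and C5-C9 each drop to a single bond. Endo and exo are named here after the methyl group.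

The forecaster reasoned that neither substituent would polarize the double bond strongly. It reasoned that the hydroxyl group would decide the matter instead. The forecaster argued that bonding N3 to C9 would carry the hydroxymethyl group toward the carbonyl oxygen, and that its hydrogen could be attracted to that oxygen at the transition state. This attraction was expected to be strongest on the endo path of that pair, and the exo path should keep part of it. With C5 bonded to N3, the hydroxymethyl group would stand remote from the carbonyl oxygen and the attraction would be lost. Within that pair the exo path was expected to be the less encumbered one. The forecaster judged that the barriers would rise from the endo methyl-bearing carbon at carbon path through the exo methyl-bearing carbon at carbon path and the exo methyl-bearing carbon at nitrogen path to the endo methyl-bearing carbon at nitrogen path.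

Energies are given in electronic energy at ωB97M-V/def2-TZVP//B3LYP-D3(BJ)/def2-SVP in the gas phase and a barrier is counted from the separated molecules, unless something else is named. On the sequence of the four paths, the blind forecast that the barriers would rise in the order the endo methyl-bearing carbon at carbon path, the exo methyl-bearing carbon at carbon path, the exo methyl-bearing carbon at nitrogen path and the endo methyl-bearing carbon at nitrogen path holds as far as the calculation tells them apart: in rising order of the barrier in electronic energy above the separated molecules at ωB97M-V/def2-TZVP//B3LYP-D3(BJ)/def2-SVP in the gas phase: the endo methyl-bearing carbon at carbon path, 6.3 kcal/mol; the exo methyl-bearing carbon at nitrogen path, 8.4 kcal/mol, and the exo methyl-bearing carbon at carbon path, 9.2 kcal/mol, about the same; the endo methyl-bearing carbon at nitrogen path, 11.2 kcal/mol.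

The next question concerns the structures at the four saddle points. The bond orders are of Wiberg's kind, in the IAO basis, at B3LYP-D3(BJ)/def2-SVP. Take the two paths that join C4 to C5. One optimised saddle point shows 2.15 Å for C4-C5 and 2.33 Å for N3-C9 at the transition state of the endo methyl-bearing carbon at carbon path, and on average the two forming bonds stand at 33% of their change in bond order. The other shows 2.12 Å for C4-C5 and 2.39 Å for N3-C9 at the transition state of the exo methyl-bearing carbon at carbon path, and on average the two forming bonds stand at 33% of their change in bond order.

Now take the two paths that join C4 to C9. One saddle point has 2.15 Å for C4-C9 and 2.22 Å for N3-C5 at the transition state of the exo methyl-bearing carbon at nitrogen path, and on average the two forming bonds stand at 36% of their change in bond order. Its partner has 2.11 Å for C4-C9 and 2.32 Å for N3-C5 at the transition state of the endo methyl-bearing carbon at nitrogen path, and on average the two forming bonds stand at 36% of their change in bond order. As to the position along the path, the transition state is early in all four paths. How evenly do the two forming bonds share the change? Set side by side, in rising order of the synchronicity at the transition state: the exo methyl-bearing carbon at carbon path, 0.76, and the endo methyl-bearing carbon at carbon path, 0.78, and the endo methyl-bearing carbon at nitrogen path, 0.80, about the same; the exo methyl-bearing carbon at nitrogen path, 0.86.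

Now the verdict. The endo methyl-bearing carbon at carbon path is favoured over the exo methyl-bearing carbon at nitrogen path, of the paths computed. In numbers, the barrier in electronic energy above the separated molecules at ωB97M-V/def2-TZVP//B3LYP-D3(BJ)/def2-SVP in the gas phase of the endo methyl-bearing carbon at carbon path lies 2.1 kcal/mol below that of the exo methyl-bearing carbon at nitrogen path. Against the other two paths, the barrier in electronic energy above the separated molecules at ωB97M-V/def2-TZVP//B3LYP-D3(BJ)/def2-SVP in the gas phase of the endo methyl-bearing carbon at carbon path lies 2.9 kcal/mol below that of the exo methyl-bearing carbon at carbon path. Likewise, the barrier in electronic energy above the separated molecules at ωB97M-V/def2-TZVP//B3LYP-D3(BJ)/def2-SVP in the gas phase of the endo methyl-bearing carbon at carbon path lies 4.9 kcal/mol below that of the endo methyl-bearing carbon at nitrogen path. The spread of the series comes to a range of 4.9 kcal/mol between the lowest and the highest value of the barrier in electronic energy above the separated molecules at ωB97M-V/def2-TZVP//B3LYP-D3(BJ)/def2-SVP in the gas phase in the series.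

The remaining quantity belongs to the product side of each path. The calculation arranges the four paths in rising order of the reaction energy in electronic energy between the separate, relaxed molecules of the two sides at ωB97M-V/def2-TZVP//B3LYP-D3(BJ)/def2-SVP in the gas phase: the endo methyl-bearing carbon at carbon path, -51.0 kcal/mol, and the exo methyl-bearing carbon at carbon path, -51.0 kcal/mol, about the same; the endo methyl-bearing carbon at nitrogen path, -48.6 kcal/mol; the exo methyl-bearing carbon at nitrogen path, -46.4 kcal/mol. The last two paths give the same racemic product, so the gap between their reaction energies can only come from the conformers computed.

Does the reaction energy go along with the barrier here?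

Among the four paths, in three of the four pairs that differ in both, the lower barrier in electronic energy above the separated molecules at ωB97M-V/def2-TZVP//B3LYP-D3(BJ)/def2-SVP in the gas phase goes with the lower reaction energy between the separate, relaxed molecules of the two sides, in the other one with the higher; in one further pair the barrier differs though the reaction energy does not.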